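In `C[CH:5]=[CH2:1].C=[CH:7][NH:4]N>>C=[CH:7][CH2:1][C@H:5](C)[NH:4]N`, a methyl group sits on C5 of the alkene, beside the methylene end C1, and an amino group sits on N4, beside C7 with its own methylene end. The steps classed with this one are steps that start from two molecules, taken from a public data set and computed anew; they share one pattern of bonds with it: a carbon-carbon bond forms, a carbon-nitrogen bond forms, a carbon-nitrogen bond breaks and a carbon-carbon double bond becomes a single bond. The class takes in which changing bonds share an atom and leaves out all else in a structure; in size the members go up to 10 non-hydrogen atoms.

What are the two molecules? The alkene `[CH2:1]=[CH:5]C` is propene: a double bond joins C5 to C1, C5 bears one hydrogen and C1 bears two. The partner `C=[CH:7][NH:4]N` is a hydrazine with an ethenyl group on one nitrogen: C7 bears one hydrogen and N4 bears one hydrogen.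

Which bonds change? The ethenyl group leaves N4 for C1: N4-C7 breaks and C1-C7 forms. N4 binds the other alkene carbon: C5-N4 forms and C5-C1 drops to a single bond. At the saddle point, C1, C5, N4 and C7 form a ring of four atoms.

What is new in the product? In `C=[CH:7][CH2:1][C@H:5](C)[NH:4]N`, C1 is a methylene carbon between C5 and the ethenyl carbon C7. C5 is a stereocentre, drawn in one configuration, and bears N4, C1, the methyl group and one hydrogen.

Both barriers are electronic energies in the gas phase, counted from the separated molecules, on geometries from B3LYP-D3(BJ)/def2-SVP.

58.6 kcal/mol at M06-2X/def2-TZVP, 58.7 kcal/mol at ωB97M-V/def2-TZVP: this step's barrier moves by +0.1 kcal/mol between the two. That move has a median of -0.9 kcal/mol in its class (217 steps computed alike) and runs from -2.0 kcal/mol to +0.2 kcal/mol in eight of ten: this step lies inside that span.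

Here the allowance outweighs the class's median move, -0.9 kcal/mol; the barrier at ωB97M-V/def2-TZVP of a next step computed alike is estimated by its barrier at M06-2X/def2-TZVP with the class's median added, give or take 1.1 kcal/mol: eight of ten or more of the counted steps lay inside. With nothing added this step's barriers at M06-2X/def2-TZVP and at ωB97M-V/def2-TZVP lie 0.1 kcal/mol apart; with the median added the sum reads 57.7 kcal/mol and misses by 1.0 kcal/mol: within the allowance; here the barrier at M06-2X/def2-TZVP taken as it is lies nearer than the sum. The 217 steps counted include this step.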